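In `C[C:1]1=[C:5](c2ccoc2)[C@H:3]2CC[C@@H:7]1[C:4]2=[O:8]>>C[C:1]1=[CH:7]CC[CH:3]=[C:5]1c1ccoc1.[C-:4]#[O+:8]`, the bonds that have to break are C3-C4 and C7-C4, and the ones to be made are the double bonds C3-C5 and C1-C7.

As drawn, from left to right, this step is a cheletropic loss of carbon monoxide from a cyclic ketone to a diene.

The left side is one molecule, a bridged bicyclic ketone. Its six-membered carbon ring is spanned by a one-carbon bridge, and that bridge is the carbonyl group. C4 is the carbonyl carbon, with O8 on it, and C3 and C7 are the two bridgehead carbons that hold it. Each of C3 and C7 bears one hydrogen and one methylene of a two-carbon link, and each is a stereocentre as drawn. C1 carries a methyl group and C5 a furan ring, and C5-C1 is drawn as a double bond on this side. The right side has two molecules. One is carbon monoxide, built from C4 and O8, with C4-O8 drawn as a triple bond, a formal negative charge on C4 and a formal positive charge on O8. The other is a cyclohexadiene, a six-membered ring with two double bonds. In it, C5-C1 drops to a single bond, and it joins the carbon with the furan ring to the carbon with the methyl group.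

The energies are electronic, in the gas phase; one set of geometries, optimised at B3LYP-D3(BJ)/def2-SVP, serves both levels; each reaction energy is taken between the separate, relaxed molecules of the two sides. This step's reaction energy reads 8.1 kcal/mol at M06-2X/def2-TZVP and 10.2 kcal/mol at ωB97M-V/def2-TZVP; that is a shift of +2.1 kcal/mol. In this class, with 454 steps counted, shifts run from +1.0 kcal/mol to +2.6 kcal/mol in eight cases of ten, with a median of +1.8 kcal/mol; among those counted, this step lies inside that span. For a further step of this class, the estimate of the reaction energy at ωB97M-V/def2-TZVP is the value at M06-2X/def2-TZVP plus 1.8 kcal/mol, give or take 0.8 kcal/mol (how far that span reaches from its median); what the margin covers is the shift's spread among the counted steps, not the error of either level. Worked on this step, 8.1 kcal/mol plus 1.8 kcal/mol makes 9.9 kcal/mol, against 10.2 kcal/mol at ωB97M-V/def2-TZVP; the difference, 0.3 kcal/mol, is inside the margin.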